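The forecaster had the drawn structures, the bonds that change, the level and the medium, and no number from the calculation. The structures are these: partner A is `Cl[C:1]1=[CH:4]CC[CH:8]=[CH:3]1`, which bears C1, C3, C4 and C8, and partner B is `[CH2:2]=[CH:9]C(=O)OC`, which bears C2 and C9. In partner A a six-membered ring carries two double bonds, and the chlorine sits on C1. In partner B the ester group sits on C9, and C2 is the methylene end.

The bookkeeping can be read off the drawing. C4-C9 forms and C8-C2 forms. C4-C1 drops to a single bond, C3-C8 drops to a single bond and C9-C2 drops to a single bond. C1-C3 rises to a double bond. The product is `COC(=O)[C@@H:9]1[CH2:2][C@H:8]2[CH:3]=[C:1](Cl)[C@@H:4]1CC2`, a bicyclic ring system that keeps the chlorine on C1 and the ester group on C9. The reacting atoms form a ring of six atoms at the transition state, which is exo and has the ester carbonyl group s-cis to the C9-C2 double bond.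

From this the forecaster reasoned toward three things. The forecaster thought that the ester group pulls electron density out of the alkene of partner B. It reasoned that the unsubstituted end C2 would therefore be gripped more tightly by C8, and that the bond to the substituted carbon C9 would stay the longer of the two. The forecaster argued that the chlorine should make the ring of partner A slightly poorer in electrons, which would push the barrier up somewhat. It also expected the exo approach to add something to the cost. The forecaster assumed that the ring of partner A would need no change of conformation beforehand. The forecaster judged that both new bonds would still be a good way from their final lengths at the saddle point, so that the transition state should come early on the path.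

Now the geometry. The optimised saddle point has C4-C9 measuring 2.40 Å at the transition state. On this contact, the forecast of 2.41 Å for C4-C9 was 0.01 Å too long, which counts as a hit. The other contact shows C8-C2 measuring 2.16 Å. The forecast of 2.20 Å for C8-C2 was 0.04 Å too long, which counts as a hit. For reference, the finished bonds have C4-C9 measuring 1.57 Å at the product end of the path and C8-C2 measuring 1.55 Å.

How far have the bonds come at that point? A word on terms: by bond order is meant the Wiberg bond order in the IAO basis, by charge the IAO charge, at B3LYP-D3(BJ)/def2-SVP. In the calculation C4-C9 has made 29% of its change in bond order at the transition state, and C8-C2 has made 40% of its change in bond order. Over the pair, the two forming bonds have made 34% of their change in bond order on average. Regarding the place of the saddle point on the path, the blind forecast that the transition state would be early holds: the saddle point is early.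

The price of getting there is what remains. For the energies, what follows is electronic energy at ωB97M-V/def2-TZVP on geometries from B3LYP-D3(BJ)/def2-SVP in the gas phase wherever nothing else is named, with each barrier counted from the separated molecules. Splitting the climb at the geometry level into its parts, the 20.2 kcal/mol of electronic energy to distort partner A, the 8.6 kcal/mol of electronic energy to distort partner B and the electronic interaction energy of -18.9 kcal/mol between them add up to the barrier of 9.9 kcal/mol in electronic energy above the separated molecules at B3LYP-D3(BJ)/def2-SVP in the gas phase. The product side lies at a reaction energy of -39.9 kcal/mol in electronic energy between the separate, relaxed molecules of the two sides at ωB97M-V/def2-TZVP//B3LYP-D3(BJ)/def2-SVP in the gas phase. The refined single point yields a 17.5 kcal/mol barrier in electronic energy above the separated molecules at ωB97M-V/def2-TZVP//B3LYP-D3(BJ)/def2-SVP in the gas phase. As to that height, the blind forecast of 18.5 kcal/mol for the barrier in electronic energy above the separated molecules at ωB97M-V/def2-TZVP//B3LYP-D3(BJ)/def2-SVP in the gas phase was 1.0 kcal/mol too high, which counts as a hit.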